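Student: In this diene with a methoxy group, which bond moves first, and how high is the hill?

Let us begin with what the drawing itself tells us. The reactant is `CO[C@@H:4]([CH2:1][CH:2]=[CH2:5])[CH:7]=[CH2:9]`. C4 is the carbon that carries the methoxy group. It is also bonded to the methylene carbon C1 and to the vinyl carbon C7. C1 is joined to C2, and C2 is doubly bonded to the terminal carbon C5. On the other side C7 is doubly bonded to the terminal carbon C9. The product is `CO/[CH:4]=[CH:7]/[CH2:9][CH2:5][CH:2]=[CH2:1]`. Comparing the two drawings, C5-C9 forms and C1-C4 breaks. C2-C1 rises to a double bond and C4-C7 rises to a double bond. C5-C2 drops to a single bond and C7-C9 drops to a single bond. The six reacting atoms make a ring at the transition state, and the shape studied is the boat. In the product the oxygen sits directly on the new C4-C7 double bond.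

What would one expect from these structures alone? A forecaster who saw no numbers reasoned that a cyclic shift of this kind should pass over one transition state with no intermediate. The forecaster argued that the oxygen on C4 would weaken the breaking bond, so that C1-C4 should stretch while C5-C9 would still be long. It reasoned that the product should gain stability from the oxygen next to the new double bond, and that the transition state should therefore come early. For the height, the forecaster assumed that the boat shape would cost something extra, and that the oxygen substituent should take some of that cost back.

Now we walk the path. Two conventions are needed for this: the level is B3LYP-D3(BJ)/def2-SVP in the gas phase and the energies are given in electronic energy, unless something else is named; a barrier is counted from the minimum at the reactant end of the path; and bond orders are Wiberg bond orders in the IAO basis and charges are IAO charges.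

Look at the two sigma bonds near the reactant end of the stretch: 3% into the stretch of the path in which the bonds change, the electronic energy at B3LYP-D3(BJ)/def2-SVP in the gas phase stands at 16.8 kcal/mol above the minimum at the reactant end of the path; C5-C9 is 2.74 Å long (bond order 0.02), C1-C4 is 1.70 Å long (0.87).

Where along this stretch does each of the two bonds reach its midpoint? The calculation finds that C1-C4 reaches half of its change at 41% of the stretch of the path in which the bonds change. It also finds that C5-C9 reaches half of its change at 60% of that stretch. On the sequence: the blind forecast that C1-C4 would change before C5-C9 along the path holds: along the path C5-C9 lags behind C1-C4.

Next comes the top of the hill. The calculation finds that the transition state lies at 50% of the stretch of the path in which the bonds change. Look at the same two bonds there: 50% into the stretch of the path in which the bonds change, the electronic energy at B3LYP-D3(BJ)/def2-SVP in the gas phase stands at 36.5 kcal/mol above the minimum at the reactant end of the path; C5-C9 is 2.32 Å long (bond order 0.33), C1-C4 is 2.28 Å long (0.35). On the position of the top: the blind forecast that the transition state would be early does not hold: judged by how far the bond changes have come, the transition state is central.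

Then keep your eye on the same two distances near the product end: 98% into the stretch of the path in which the bonds change, the electronic energy at B3LYP-D3(BJ)/def2-SVP in the gas phase stands at 14.0 kcal/mol above the minimum at the reactant end of the path; C5-C9 is 1.70 Å long (bond order 0.90), C1-C4 is 2.68 Å long (0.03). On the number of stages: the blind forecast that the path would run in one stage holds: the path has a single stage.

That leaves your question about the height. The calculation gives a 36.5 kcal/mol barrier in electronic energy above the minimum at the reactant end of the path at B3LYP-D3(BJ)/def2-SVP in the gas phase. On the same geometries, a second level gives a 45.4 kcal/mol barrier in electronic energy above the minimum at the reactant end of the path at ωB97M-V/def2-TZVP//B3LYP-D3(BJ)/def2-SVP in the gas phase. As for the estimate made from the structures, the blind forecast of 38.0 kcal/mol for the barrier in electronic energy above the minimum at the reactant end of the path at B3LYP-D3(BJ)/def2-SVP in the gas phase came out 1.5 kcal/mol too high, which counts as a hit.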